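`C[S@:7](=[O:1])[S:6][CH:8](c1ccco1)c1ccco1`

What does the reaction energy of this step come to in two kinds of energy, and how closely can the correction between them be estimated from the structures?

Start with the groups at the reacting atoms. Two furan rings sit on C8, each joined through the ring carbon next to its oxygen, and a methyl group sits on S7, the sulfur drawn with a defined configuration on the left. The whole step, with its reacting atoms labelled, is `C[S@:7](=[O:1])[S:6][CH:8](c1ccco1)c1ccco1>>C[S:7][OH:1].c1coc([C:8](c2ccco2)=[S:6])c1`. The left side is one molecule, `C[S@](=O)SC(c1ccco1)c1ccco1`, and the right side holds two, `CSO` and `S=C(c1ccco1)c1ccco1`.

The step drawn here, read from left to right, is a syn elimination of a thiosulfinate over five centres, giving a thiocarbonyl compound and a sulfenic acid.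

In the reactant, O1 is drawn doubly bound to S7, S7 is bound to S6, S6 is bound to C8, and C8 carries H8 as its one hydrogen. The sulfenic acid on the right contains S7, O1 and H8, with H8 on oxygen. The thiocarbonyl compound contains C8 and S6, and its carbon bears both furan rings. One new bond appears on the product side, H8-O1. Two bonds are gone, H8-C8 and S6-S7, and the loss of S6-S7 is the break that divides the molecule in two. C8-S6 rises to a double bond. S7-O1 drops to a single bond. The configuration drawn at S7 has no counterpart on the right, where S7 has two single bonds. At the transition state the five reacting atoms O1, S7, S6, C8 and H8 form a ring. No atom carries a formal charge on either side as drawn.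

For both reaction energies the reactant side's energy is taken off the product side's: a difference between the separate, relaxed molecules of the two sides; geometries, harmonic frequencies and energies are all computed at B3LYP-D3(BJ)/def2-SVP in the gas phase; the class is one in which one molecule becomes two. The correction of this step is -1.6 kcal/mol: its reaction energy is 3.2 kcal/mol in electronic energy and 1.6 kcal/mol with zero-point energy. Splitting one molecule into two turns some vibrations into free motion; each vibration holds zero-point energy even at absolute zero, and the product side carries less of that energy. Whatever the class, over 8,144 computed steps in which one molecule becomes two, the largest with 24 non-hydrogen atoms, the median of the corrections is -3.8 kcal/mol and four in five fall between -5.0 kcal/mol and -2.4 kcal/mol; so a step of no known class is estimated by its electronic reaction energy less 3.8 kcal/mol, with 1.4 kcal/mol as the margin. Within the class, over 83 counted steps, the correction has its median at -2.5 kcal/mol; -2.8 kcal/mol to -2.0 kcal/mol holds four of five; the step told here stands over that range. Knowing the class sharpens the estimate: take 2.5 kcal/mol off the electronic reaction energy of a further step to reach the one with zero-point energy, margin 0.5 kcal/mol (how far that range reaches from its median); it is the correction's spread that the margin measures: how accurate the reaction energy is at this level is another matter. On this step the coarser rule gives -0.6 kcal/mol against 1.6 kcal/mol computed: 2.2 kcal/mol apart, outside the coarser rule's margin of 1.4 kcal/mol. Worked with the class's median, 3.2 kcal/mol less 2.5 kcal/mol comes to 0.7 kcal/mol, 0.9 kcal/mol from the computed 1.6 kcal/mol, outside the class's margin of 0.5 kcal/mol; of the two the class's rule lands nearer. Oxidised sulfur needs a larger basis than def2-SVP. B3LYP-D3(BJ)/def2-SVP puts this step's electronic reaction energy too low: on the same geometries ωB97M-V/def2-TZVP gives +13.3 kcal/mol.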